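What does this step between a sulfide and a peracid do at its reacting atoms, and how high is its barrier?

Let us start with the groups at those atoms, as drawn here: `COC[S:2]C.N#Cc1ccc([C:4](=[O:9])[O:6][OH:1])cc1>>COC[S@:2](C)=[O:1].N#Cc1ccc([C:4]([OH:9])=[O:6])cc1`. As drawn, from left to right, this step is an oxidation of a sulfide or thiophene at sulfur by a peracid.

In the sulfide, S2 carries two groups, each through a single bond to carbon: a methyl group and a methoxymethyl group, whose ether oxygen stands one carbon away from S2. S2 has no bond to oxygen on the left-hand side. The peracid is built on a benzene ring of six carbons with two groups para to each other: a cyano group on one side and, on the other, the carbonyl carbon C4. C4 holds a double bond to O9 and a single bond to O6. O6 is joined to O1 by a single bond, and O1 carries the hydrogen H1. The ring and the cyano group stand as drawn on both sides of the arrow, and so do the methyl and methoxymethyl groups on S2.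

Now the bonds. Two bonds form, two break and two change their order. The S2-O1 bond forms and the O1-O6 bond breaks: O1 passes from the peracid to the sulfur. The O1-H1 bond breaks too, and H1 goes to the carbonyl oxygen, where the H1-O9 bond forms. At C4, the O6-C4 bond rises to a double bond and the C4-O9 bond drops to a single bond.

New on the right, S2 bears a double bond to O1, and the drawing gives S2 a defined configuration. The other product is a carboxylic acid, with O6 as its carbonyl oxygen and O9 as its hydroxyl oxygen.

Electronic energies in the gas phase, barriers from the separated molecules; both levels on geometries from B3LYP-D3(BJ)/def2-SVP. From B3LYP-D3(BJ)/def2-SVP to B3LYP-D3(BJ)/def2-TZVP this step's barrier goes from 2.8 kcal/mol to 4.2 kcal/mol: by +1.4 kcal/mol. Of its class 56 steps are computed alike: for them that move has a median of +0.6 kcal/mol, and eight of ten lie between -0.8 kcal/mol and +2.1 kcal/mol: this step lies inside that span. For a next step of this class computed alike: add the class's median to the barrier at B3LYP-D3(BJ)/def2-SVP and allow for 1.5 kcal/mol: so near the sum came to the barrier at B3LYP-D3(BJ)/def2-TZVP in eight of ten or more of these steps. Held against this step: the sum, 3.4 kcal/mol, lies 0.8 kcal/mol from the barrier at B3LYP-D3(BJ)/def2-TZVP, 4.2 kcal/mol: inside the allowance.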